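I start at the reactant end of the path. Two molecules stand there, and I take them as drawn. Here is the whole reaction: `C[N+:9](=[CH2:4])[N-:7]C(=O)C(F)(F)F.CS(=O)(=O)/[CH:8]=[CH:3]/C>>CS(=O)(=O)[C@@H:8]1[N:7](C(=O)C(F)(F)F)[N:9](C)[CH2:4][C@H:3]1C`.

I read the left molecule now. N9 carries a methyl group and a formal plus charge. N9 is double-bonded to C4, a methylene end. N9 is also bonded to N7, which carries a formal minus charge. N7 bears a trifluoroacetyl group. That makes a row of three atoms: C4, N9, N7, with N9 in the middle.

Now the right molecule. C8 and C3 share a double bond. C8 bears a methylsulfonyl group. C3 bears a methyl group.

I read the labels across the arrow. C4 is bonded to C3 on the right side. N7 is bonded to C8 there. So C4-C3 forms, and N7-C8 forms. Two bonds form. C4-N9 drops to a single bond. C3-C8 drops to a single bond. The product holds a five-membered ring. I walk round it by label: C8, N7, N9, C4, C3, and back to C8. Each group stays on its atom.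

The step drawn here, read from left to right, is a 1,3-dipolar cycloaddition of an azomethine imine to an alkene. The path I follow runs through the exo transition state.

I need energies next. What follows is electronic energy at B3LYP-D3(BJ)/def2-SVP in the gas phase wherever nothing else is named, with each barrier counted from the complex of the two partners. I need bond orders as well. The bond orders are of Wiberg's kind, in the IAO basis.

I look at the gaps between C4 and C3 and between N7 and C8. Once 3% of the stretch of the path in which the bonds change lies behind, the electronic energy at B3LYP-D3(BJ)/def2-SVP in the gas phase has come to 7.4 kcal/mol above the complex of the two partners; C4-C3 measures 2.77 Å (bond order 0.06), N7-C8 measures 2.68 Å (0.05).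

Now I turn to the top of the climb. Where does the transition state lie? The transition state comes at 44% of the stretch of the path in which the bonds change. How high is it? The climb comes out as a 14.0 kcal/mol barrier above the complex of the two partners, in electronic energy at B3LYP-D3(BJ)/def2-SVP in the gas phase. A second method gives a 19.1 kcal/mol barrier above the complex of the two partners, in electronic energy at ωB97M-V/def2-TZVP//B3LYP-D3(BJ)/def2-SVP in the gas phase. Is this transition state early or late? Early or late is judged here by the bond orders: on average the two forming bonds have come 33% of their way at the transition state (early under 40%, late over 60%), which makes it early; the place on the way, in per cent of the stretch, is a second measure. The path has a single stage.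

I return to C4-C3 and N7-C8. Once 50% of the stretch of the path in which the bonds change lies behind, the electronic energy at B3LYP-D3(BJ)/def2-SVP in the gas phase has come to 13.5 kcal/mol above the complex of the two partners; C4-C3 measures 2.05 Å (bond order 0.49), N7-C8 measures 2.26 Å (0.33). The path goes on beyond the point at 50% of that stretch: the energy there is still 49.8 kcal/mol above the minimum at the product end of the path. The calculation gives the step a reaction energy of -36.3 kcal/mol between the minima at the two ends of the path, in electronic energy at B3LYP-D3(BJ)/def2-SVP in the gas phase.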